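`C[C:6](=[CH2:9])[C:3](F)=[CH2:2].C1CC1[CH:7]=[O:8]>>C[C:6]1=[C:3](F)[CH2:2][O:8][C@@H:7](C2CC2)[CH2:9]1`

`C[C:6](=[CH2:9])[C:3](F)=[CH2:2].C[CH:7]=[O:8]>>C[C:6]1=[C:3](F)[CH2:2][O:8][C@H:7](C)[CH2:9]1`

Taken from left to right as drawn, the one reaction is a hetero-Diels-Alder reaction of a diene with a heterodienophile and so is the other.

Both left-hand sides hold the same diene, a chain of C9, C6, C3 and C2 with a methyl group on C6 and a fluorine atom on C3, and each pairs it with an aldehyde whose carbon-oxygen double bond joins C7 and O8. Each right-hand side holds one molecule, built on a six-membered ring of C2, C3, C6, C9, C7 and O8. That ring has two bonds that the left-hand side lacks: C9-C7 closes between a methylene end of the diene and the aldehyde carbon, and C2-O8 closes between the other methylene end and the aldehyde oxygen. C9-C6 drops to a single bond, C3-C2 drops to a single bond, and C7-O8 drops to a single bond. C6-C3 rises to a double bond. The one group that is changed stands on C7: a cyclopropyl group in the cyclopropyl member, a methyl group in the methyl member. On the left-hand side this group sits on the aldehyde carbon, an atom whose bonds change. On the right-hand side it sits on that same atom, now a ring carbon bonded to O8 and C9.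

Both reaction energies are defined alike: the difference between the separate, relaxed molecules of the two sides, with the left-hand side subtracted; a difference of 1.0 kcal/mol or less is too close to call; above that, the lower reaction energy is the more negative or less positive one; the level B3LYP-D3(BJ)/def2-SVP and the gas phase are common to the four reaction energies; the structures of reactants and products were optimised once, at B3LYP-D3(BJ)/def2-SVP, and their harmonic frequencies come from that level too; the conditions behind a free energy are an ideal gas at 1 atm for each molecule, and 298.15 K; where two molecules become one, the free motion of two is traded for vibration in one, and the entropy so lost puts the reaction energy in free energy above the electronic one.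

The reaction energies in electronic energy are -22.7 kcal/mol (the cyclopropyl member) and -26.3 kcal/mol (the methyl member); the methyl member's reaction energy is the lower of the two, by 3.6 kcal/mol.

The cyclopropyl member has a reaction energy of -4.6 kcal/mol in free energy, the methyl member one of -7.6 kcal/mol: the methyl member is lower in reaction energy by 3.0 kcal/mol.

The difference, the methyl member's reaction energy less the cyclopropyl member's, is what a formal exchange would cost or give: the methyl member's reaction forwards together with the cyclopropyl member's backwards.

As the kind of energy changes, the cyclopropyl member's reaction energy shifts by +18.1 kcal/mol, the methyl member's by +18.7 kcal/mol; that takes the difference from -3.6 kcal/mol to -3.0 kcal/mol: a change of 0.6 kcal/mol.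

The count for this class covers 479 pairs built from 470 reactions: by size, reaction energies shift by 18.9 kcal/mol in the median and differences change by 0.3 kcal/mol; eight in ten differences change by no more than 0.7 kcal/mol; a lower member is named in electronic energy in 337 pairs; in free energy that member stays lower in 317, gives way in none, and the call is too close in 20; that count includes this pair.

In the case of one more pair from this class, carry the difference in electronic energy over unchanged; eight times out of ten the difference in free energy lies within 0.7 kcal/mol of that; of the 337 ranked pairs the ranking survives in 317; for a single reaction energy the median shift is 18.9 kcal/mol, two times the difference's 0.3 kcal/mol or more; the counts compare one setting with the other and give no verdict on the harmonic treatment.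

The rule, applied to this pair, misses by 0.6 kcal/mol, within the 0.7 kcal/mol allowed; the methyl member stays the lower member, in electronic energy and in free energy.

How often such an estimate holds was counted on some computed cases of the class; for further cases it may hold less often.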